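In `[CH2:8]=[S+:4][O-:6].FC(F)(F)[C:1]#[CH:3]>>FC(F)(F)[C:1]1=[CH:3][O:6][S:4][CH2:8]1` two bonds have to be made, C8-C1 and O6-C3, and they close a five-membered ring running through C1, C3, O6, S4 and C8. Nothing breaks outright in the drawing: C8-S4 drops to a single bond, and C1-C3, drawn triple on the left of the arrow, stands double on the right.

You are really looking at two reactions, and they differ in one group. One partner, `[CH2:8]=[S+:4][O-:6]`, stays as it is. The other partner is `[CH:3]#[C:1]C(F)(F)F` in the trifluoromethyl member and `[CH:3]#[C:1]CO` in the hydroxymethyl member. Where does the varied group sit? It stands on C1, and C1 is an atom that gains a bond, the new C8-C1. The other new bond, O6-C3, forms at the other end of the triple bond, on the carbon that carries a hydrogen.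

What do you want to ask, then? Does swapping the group move the barrier, and in which direction? Does the bond at C1 respond to the swap, or the bond at C3? Do the two new bonds keep pace with each other in both members? And where does each step end?

Take the barrier. Unless something else is named, an energy here is an electronic energy at ωB97M-V/def2-TZVP on geometries from B3LYP-D3(BJ)/def2-SVP in the gas phase and a barrier is counted from the separated molecules. For this pair of reactions, from the trifluoromethyl member to the hydroxymethyl member the barrier in electronic energy above the separated molecules at ωB97M-V/def2-TZVP//B3LYP-D3(BJ)/def2-SVP in the gas phase goes up by 4.0 kcal/mol, from 17.8 kcal/mol to 21.8 kcal/mol.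

Now go to the transition states. You need one definition for that: by bond order is meant the Wiberg bond order in the IAO basis, at B3LYP-D3(BJ)/def2-SVP. Where on the path do they stand? The transition state is early in both members. Start with C8-C1, the bond made at the carbon that bears the group, then go on to O6-C3: how far has each come in one member against the other? The two members are about the same in the mean share of their change in bond order that the two forming bonds have made, the share of its change in bond order that C8-C1 has made and the share of its change in bond order that O6-C3 has made, all at the transition state.

How evenly do the two new bonds change? The two transition states show a synchronicity of 0.91 at the transition state of the trifluoromethyl member and a synchronicity of 0.86 at the transition state of the hydroxymethyl member.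

Where does the step end? Follow the ring through to the product, `FC(F)(F)[C:1]1=[CH:3][O:6][S:4][CH2:8]1` in one case and `OC[C:1]1=[CH:3][O:6][S:4][CH2:8]1` in the other. Each is the five-membered ring with the group still on C1. The reaction energy in electronic energy between the separate, relaxed molecules of the two sides at ωB97M-V/def2-TZVP//B3LYP-D3(BJ)/def2-SVP in the gas phase for the trifluoromethyl member, -60.1 kcal/mol, is lower than that for the hydroxymethyl member, -53.7 kcal/mol.

Now lay a second pair of barriers beside the pair you began with, and read the two side by side: the barrier in electronic energy above the separated molecules at B3LYP-D3(BJ)/def2-SVP in the gas phase for the hydroxymethyl member, 11.7 kcal/mol, is higher than that for the trifluoromethyl member, 7.9 kcal/mol.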